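`CCC/[C:5](C)=[S+:7]/[O-:6].CC[C:9]#[CH:1]`

Sulfine step, notes for later. At the transition state the reacting atoms form a ring of five atoms: C5, S7 and O6 from one partner, C9 and C1 from the other. Written out with labels, the step is `CCC/[C:5](C)=[S+:7]/[O-:6].CC[C:9]#[CH:1]>>CCC[C@@:5]1(C)[S:7][O:6][CH:1]=[C:9]1CC`. As drawn, from left to right, this step is a 1,3-dipolar cycloaddition of a sulfine (a thiocarbonyl oxide) to an alkyne. One convention for everything below: by bond order is meant the Wiberg bond order in the IAO basis.

Left side, the sulfine: C5 carries a methyl group and a propyl chain and is double-bonded to S7, and S7 is bonded to O6. S7 bears the formal plus charge, O6 the formal minus. Left side, the alkyne: C1 is the terminal carbon with its hydrogen, and C9 carries the ethyl group. Right side: two bonds form, C5-C9 and O6-C1. So the oxygen end of the sulfine goes onto the terminal carbon, and the carbon end goes onto the carbon with the ethyl group. The drawn product has a five-membered ring, in the order C5, S7, O6, C1, C9. C5-S7 drops to a single bond. C9-C1 is drawn triple on the left and double on the right. C5 ends up with four different groups on it: methyl, propyl, S7 and C9. C1 keeps its hydrogen.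

Before any height gets quoted, the convention: energies are given in electronic energy at B3LYP-D3(BJ)/def2-SVP in the gas phase, unless something else is named, and a barrier is counted from the complex of the two partners. Along the path the bonds change in one stage. Where does the transition state lie? The transition state lies at 37% of the stretch of the path in which the bonds change. How much of the bond change is done at that point? The two forming bonds have made 31% of their change in bond order at the transition state, on average: by that measure (under 40% early, over 60% late) it is early; where it lies on the way, in per cent of the stretch, is another measure. And how high does it stand? In the calculation the climb comes out as a barrier of 22.2 kcal/mol in electronic energy above the complex of the two partners at B3LYP-D3(BJ)/def2-SVP in the gas phase. Beside it stands a barrier of 29.4 kcal/mol in electronic energy above the complex of the two partners at ωB97M-V/def2-TZVP//B3LYP-D3(BJ)/def2-SVP in the gas phase.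

Then the eyes go to C5 and C9, and to O6 and C1, on the stretch toward the product side. 49% into the stretch of the path in which the bonds change, the electronic energy at B3LYP-D3(BJ)/def2-SVP in the gas phase stands at 19.6 kcal/mol above the complex of the two partners; C5-C9 is 2.16 Å long (bond order 0.48), O6-C1 is 1.96 Å long (0.50). The same two pairs of atoms, C5 with C9 and O6 with C1, come up once again: 98% into that stretch the energy stands at -33.3 kcal/mol; C5-C9 is 1.66 Å long (bond order 0.92), O6-C1 is 1.42 Å long (1.01). At 98% of that stretch the path is not yet at its end: the energy there lies 18.6 kcal/mol above the minimum at the product end of the path. The whole step comes out with a reaction energy of -51.9 kcal/mol in electronic energy between the minima at the two ends of the path at B3LYP-D3(BJ)/def2-SVP in the gas phase. Oxidised sulfur needs a larger basis than def2-SVP. With the geometries unchanged, a better level, ωB97M-V/def2-TZVP, gives this step a reaction energy of -43.4 kcal/mol.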